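The diazo partner `CN(C)C(=O)[CH:4]=[N+:6]=[N-:9]` has C4 bearing one hydrogen and the carbonyl carbon of a dimethylamide group, with N6 bonded to C4 and N9 at the end of the chain. The formal charges stand on N6, positive, and on N9, negative. The alkyne `FC(F)(F)OC[C:8]#[CH:7]` has two reacting atoms that carry different groups: C7 is the terminal carbon and bears hydrogen, while C8 carries a methylene group joined through oxygen to a trifluoromethyl group. The diazo partner can meet the two ends of the triple bond in two orientations.

Drawn one way, the addition is `CN(C)C(=O)[CH:4]=[N+:6]=[N-:9].FC(F)(F)OC[C:8]#[CH:7]>>CN(C)C(=O)[C@H:4]1[N:6]=[N:9][CH:7]=[C:8]1COC(F)(F)F`: C4-C8 forms and N9-C7 forms, and the substituted carbon ends up bonded to C4. Drawn the other way, it is `CN(C)C(=O)[CH:4]=[N+:6]=[N-:9].FC(F)(F)OC[C:8]#[CH:7]>>CN(C)C(=O)[C@H:4]1[N:6]=[N:9][C:8](COC(F)(F)F)=[CH:7]1`: C4-C7 forms and N9-C8 forms, and the substituted carbon ends up bonded to N9. Each product holds a five-membered ring. These are the substituted carbon at carbon path and the substituted carbon at nitrogen path.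

The forecaster reasoned that the amide would draw electron density from C4 and that the diazo partner would still attack through that carbon. It reasoned that the saturated group on C8 would push the larger accepting lobe toward C7. The forecaster thought that this electronic match should pair C4 with C7 and N9 with C8. It argued that the substituent would also be worse placed next to the amide-bearing carbon than next to the small terminal nitrogen. The forecaster expected that the substituted carbon at nitrogen path would have the lower barrier.

Unless the sentence names something else, read every energy as electronic energy at ωB97M-V/def2-TZVP on geometries from B3LYP-D3(BJ)/def2-SVP in the gas phase and every barrier as measured from the separated molecules. The blind forecast that the substituted carbon at nitrogen path would have the lower barrier does not hold: the barrier in electronic energy above the separated molecules at ωB97M-V/def2-TZVP//B3LYP-D3(BJ)/def2-SVP in the gas phase on the substituted carbon at nitrogen path, 17.4 kcal/mol, and that on the substituted carbon at carbon path, 18.0 kcal/mol, are about the same.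

The two transition states can now be examined. The bond orders are of Wiberg's kind, in the IAO basis and the charges are IAO charges, at B3LYP-D3(BJ)/def2-SVP. In each, the reacting atoms form a ring of five atoms and the carbonyl group on C4 is s-trans. Take the substituted carbon at carbon path: C4-C8 stands at 28% of its change in bond order at the transition state of the substituted carbon at carbon path, and N9-C7 stands at 26% of its change in bond order. At the transition state of the substituted carbon at carbon path, C4-C8 and N9-C7 are about equally far along. On the substituted carbon at nitrogen path, C4-C7 stands at 32% of its change in bond order at the transition state of the substituted carbon at nitrogen path, and N9-C8 stands at 21% of its change in bond order. The transition state is early in both paths.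

Turning to the two barriers, the barrier in electronic energy above the separated molecules at ωB97M-V/def2-TZVP//B3LYP-D3(BJ)/def2-SVP in the gas phase of the substituted carbon at carbon path and that of the substituted carbon at nitrogen path lie 0.6 kcal/mol apart, which counts as about the same. The substituted carbon at nitrogen path and the substituted carbon at carbon path lie too close to name a winner.

The charges at the two saddle points can be read atom by atom. At the carbon end of the diazo partner, the charge on C4 at the transition state of the substituted carbon at nitrogen path, -0.17 e, and that at the transition state of the substituted carbon at carbon path, -0.18 e, are about the same. The chain end N9 carries -0.07 e on N9 at the transition state of the substituted carbon at carbon path, alongside -0.09 e on N9 at the transition state of the substituted carbon at nitrogen path. The terminal alkyne carbon C7 shows -0.22 e on C7 at the transition state of the substituted carbon at carbon path, alongside -0.21 e on C7 at the transition state of the substituted carbon at nitrogen path. The substituted carbon C8 shows -0.08 e on C8 at the transition state of the substituted carbon at carbon path, alongside -0.09 e on C8 at the transition state of the substituted carbon at nitrogen path.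

Past the saddle points lie the two ring products, `CN(C)C(=O)[C@H]1N=NC=C1COC(F)(F)F` and `CN(C)C(=O)[C@@H]1C=C(COC(F)(F)F)N=N1`, and for them the reaction energy in electronic energy between the separate, relaxed molecules of the two sides at ωB97M-V/def2-TZVP//B3LYP-D3(BJ)/def2-SVP in the gas phase on the substituted carbon at carbon path, -54.5 kcal/mol, is lower than that on the substituted carbon at nitrogen path, -52.7 kcal/mol. A second pair of barriers stands beside the first: the barrier in electronic energy above the separated molecules at B3LYP-D3(BJ)/def2-SVP in the gas phase on the substituted carbon at nitrogen path, 12.6 kcal/mol, is higher than that on the substituted carbon at carbon path, 11.1 kcal/mol.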